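Which groups sit on or next to the reacting atoms? The diene `[CH2:6]=[CH:8][C:5](=[CH2:4])Cl` is the same in both reactions and carries its chlorine on C5, one of the inner diene carbons. The aldehyde partner is `[O:7]=[CH:2]Cc1cc(F)cc(F)c1` in one member and `CN(C)C(=O)CC=O` in the other.

Where does the change sit? In each aldehyde, C2 is double-bonded to O7 and also bears a methylene group. The varied group hangs on that methylene: the 3,5-difluorophenyl group in one member, the dimethylcarbamoyl group in the other. It stands on no reacting atom, then, but one atom further off, next to the neighbour of C2.

Which bonds have to change? The reaction as drawn is `Cl[C:5]([CH:8]=[CH2:6])=[CH2:4].Fc1cc(F)cc(C[CH:2]=[O:7])c1>>Fc1cc(F)cc(C[C@@H:2]2[CH2:6][CH:8]=[C:5](Cl)[CH2:4][O:7]2)c1`. Two bonds form, C6-C2 and C4-O7, and a six-membered ring closes. C2-O7, C4-C5 and C6-C8 drop to single bonds, and C8-C5 rises to a double bond.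

What should the change do to the barrier? The forecaster reasoned that anything making C2 more electron-poor would lower the barrier. It judged the fluorines too remote from C2 to count for much. The forecaster expected the dimethylcarbamoyl group to pull electron density from the aldehyde more effectively through the saturated carbon. It also thought that a polar carbonyl would accommodate the charge developing at the transition state better than a fluorinated arene. The forecaster concluded that the dimethylcarbamoyl member would have the lower barrier, and it guessed a definite size for the gap.

Unless something else is named, an energy here is an electronic energy at ωB97M-V/def2-TZVP on geometries from B3LYP-D3(BJ)/def2-SVP in the gas phase and a barrier is counted from the separated molecules. On the direction of the effect, the blind forecast that the dimethylcarbamoyl member would have the lower barrier does not hold: the barrier in electronic energy above the separated molecules at ωB97M-V/def2-TZVP//B3LYP-D3(BJ)/def2-SVP in the gas phase for the dimethylcarbamoyl member, 25.9 kcal/mol, is higher than that for the 3,5-difluorophenyl member, 24.5 kcal/mol. The blind forecast of 1.5 kcal/mol for the gap by which the dimethylcarbamoyl member would lie below the other, both barriers taken in electronic energy above the separated molecules at ωB97M-V/def2-TZVP//B3LYP-D3(BJ)/def2-SVP in the gas phase, came out 2.9 kcal/mol too large. Set side by side, the barrier in electronic energy above the separated molecules at ωB97M-V/def2-TZVP//B3LYP-D3(BJ)/def2-SVP in the gas phase of the 3,5-difluorophenyl member lies 1.4 kcal/mol below that of the dimethylcarbamoyl member.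

What do the two transition states look like? In each member the reacting atoms form a ring of six atoms, endo in both. The bond orders are of Wiberg's kind, in the IAO basis, at B3LYP-D3(BJ)/def2-SVP. The bonds to ask about are C6-C2, which ends on C2, and then C4-O7, which ends on O7. In the calculation, the two members are about the same in the C6-C2 distance, the C4-O7 distance, the share of its change in bond order that C6-C2 has made and the share of its change in bond order that C4-O7 has made, all at the transition state. As for the place of the saddle point along the path, the transition state is central in both members.

Where does the step end? The products are `Fc1cc(F)cc(C[C@@H]2CC=C(Cl)CO2)c1` and `CN(C)C(=O)C[C@@H]1CC=C(Cl)CO1`. For the step as a whole, the reaction energy in electronic energy between the separate, relaxed molecules of the two sides at ωB97M-V/def2-TZVP//B3LYP-D3(BJ)/def2-SVP in the gas phase for the dimethylcarbamoyl member, -29.1 kcal/mol, and that for the 3,5-difluorophenyl member, -30.0 kcal/mol, are about the same.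

What remains is the level of the geometries themselves. There, the barrier in electronic energy above the separated molecules at B3LYP-D3(BJ)/def2-SVP in the gas phase for the 3,5-difluorophenyl member, 17.4 kcal/mol, is lower than that for the dimethylcarbamoyl member, 20.3 kcal/mol.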